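Which bonds have to be made and broken in the step `CC(=O)/[CH:9]=[CH:4]/[CH:8]=[CH:5]/C.C[N:7]=[O:1]>>CC(=O)[C@H:9]1[CH:4]=[CH:8][C@@H:5](C)[O:1][N:7]1C`, and what stands at the reacting atoms? The step drawn here, read from left to right, is a hetero-Diels-Alder reaction of a diene with a heterodienophile.

C9-N7 and C5-O1 are the two new bonds of the product, and no pair of atoms bonded on the left side is parted on the right. C9-C4 drops to a single bond, C8-C5 drops to a single bond, and N7-O1 drops to a single bond, while C4-C8 rises to a double bond. The left side holds two molecules. The diene is an open chain of seven carbons whose stretch C9, C4, C8, C5 is drawn with both double bonds trans; C9 carries an acetyl group and a hydrogen, and C5 carries a methyl group and a hydrogen. The heterodienophile is nitrosomethane, with a methyl group on N7 and O1 as its terminal oxygen. The right side is one molecule, a six-membered ring in the order C9, C4, C8, C5, O1, N7. In this ring N7 has three single bonds, to C9, to O1 and to its methyl group, and C9 and C5 are both drawn as stereocentres.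

Reaction energies are differences between the separate, relaxed molecules of the two sides; the geometries come from B3LYP-D3(BJ)/def2-SVP and stay the same at both levels; electronic energies in the gas phase are used throughout. At B3LYP/def2-SVP this step's reaction energy is -21.9 kcal/mol; at B3LYP-D3(BJ)/def2-SVP it is -30.1 kcal/mol, a shift of -8.2 kcal/mol. For this class (648 counted steps), the shift has a median of -6.7 kcal/mol, eight of ten from -8.3 kcal/mol to -5.1 kcal/mol; this step is among those counted and lies inside that span. With a further step of this class in hand, take 6.7 kcal/mol off its reaction energy at B3LYP/def2-SVP to estimate the one at B3LYP-D3(BJ)/def2-SVP; 1.6 kcal/mol is the margin, as far as that span reaches from the median; the margin tells how well the one level can stand in for the other in this class, not how accurate either is. On this step: -21.9 kcal/mol less 6.7 kcal/mol gives -28.6 kcal/mol; the calculation at B3LYP-D3(BJ)/def2-SVP has -30.1 kcal/mol; the two values lie 1.5 kcal/mol apart, inside the margin.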